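At the reactant end of the path, before any bond has started to change, two molecules stand as drawn on the left of this reaction: `Cl[C:3]([CH:7]=[C:6]=[O:2])=[O:10].C[C:9](c1cccc([N+](=O)[O-])c1)=[O:1]>>C[C@:9]1(c2cccc([N+](=O)[O-])c2)[O:10][C:3](Cl)=[CH:7][C:6](=[O:2])[O:1]1`. As drawn, from left to right, this step is a [4+2] cycloaddition of an alpha-oxoketene with a carbonyl compound to a 1,3-dioxin-4-one. The molecule `[O:2]=[C:6]=[CH:7][C:3](=[O:10])Cl` has a chain of three carbon atoms. At one end of the chain stands the ketene carbon C6, doubly bonded to O2 and to C7. The middle carbon C7 carries one hydrogen atom. At the other end stands C3, which holds the carbonyl oxygen O10 and a chlorine atom. The atoms O10, C3, C7 and C6 make up the four-atom unit of the step. The molecule `C[C:9](=[O:1])c1cccc([N+](=O)[O-])c1` is a ketone. Its carbonyl carbon C9 is doubly bonded to O1 and bears a methyl group and a benzene ring, and that ring carries a nitro group in the meta position relative to C9. The atoms C9 and O1 make up the two-atom unit.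

Two bonds form, and each joins one molecule to the other. O10-C9 links the carbonyl oxygen on C3 to the ketone carbon. C6-O1 links the ketene carbon to the ketone oxygen. No bond breaks as drawn, and the other changes that the structures show are changes of order. C9-O1 drops to a single bond. O10-C3 drops to a single bond. C7-C6 drops to a single bond. C3-C7 rises to a double bond.

The product `C[C@@:9]1(c2cccc([N+](=O)[O-])c2)[O:1][C:6](=[O:2])[CH:7]=[C:3](Cl)[O:10]1` has a ring of six atoms, which run C9, O10, C3, C7, C6 and O1 and back to C9. In this ring C3 keeps its chlorine atom and C7 keeps its hydrogen atom, and the two carbons are now joined by the double bond. C6 keeps O2 as a carbonyl oxygen and stands between C7 and O1. C9 now carries four different neighbours: the methyl group, the nitro-bearing benzene ring, O10 and O1.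

Counted from the complex of the two partners, the energies are electronic, at B3LYP-D3(BJ)/def2-SVP in the gas phase; how far a bond has come is measured by the share made of its change in Wiberg bond order from end to end of the path. The step has a barrier of 9.5 kcal/mol and a reaction energy of -8.3 kcal/mol. At the saddle point O10-C9 measures 2.24 Å (bond order 0.13) and C6-O1 measures 1.75 Å (bond order 0.46). At the saddle point the two forming bonds have come 31% of their way on the mean; its class, 91 steps computed alike, has a median of 24%, with eight of ten from 21% to 31%: this step lies at the upper edge of that span, within a point of its end. Up to a reaction energy of -23.1 kcal/mol, their median, these steps make up the more downhill half, with saddle points at a median of 23%; the other half at 27%: in this class the bonds have come less far at the saddle points of the more downhill steps; this step is of the less downhill half. Three classes, computed alike and ordered by their median reaction energies, each with that median and, behind it, the median of how far the bonds have come at its saddle points: 153 steps of the kind a 1,3-dipolar cycloaddition of an azide to an alkyne: -66.5 kcal/mol, 22%; this step's own class, 91 steps: -23.1 kcal/mol, 24%; 34 steps of the kind a [2,3]-sigmatropic rearrangement of a propargylic sulfenate to an allenyl sulfoxide: +4.2 kcal/mol, 50%. In this step's class the bonds have come within 7 points of the class's median in eight of ten or more of the steps: so much to allow for on a next step of the class; less far the more downhill that next step is. At the more reliable ωB97M-V/def2-TZVP the median reaction energy for the [2,3]-sigmatropic rearrangement of a propargylic sulfenate to an allenyl sulfoxide would be about -4 kcal/mol in place of +4.2 kcal/mol, so over half of the steps counted for it are downhill, not uphill.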